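What sits on the reacting atoms? The drawing has to answer that first: `c1ccc([C:6]#[N+:4][CH2-:5])cc1.FC[C:9]#[CH:2]>>FC[C:9]1=[CH:2][CH2:5][N:4]=[C:6]1c1ccccc1`. A phenyl group sits on C6, which is triple-bonded to N4. N4 bears the formal positive charge and carries C5, a methylene end with a formal negative charge. On the alkyne, C9 carries the fluoromethyl group and C2 carries a single hydrogen. Two bonds must form, C6-C9 and C5-C2. The product is drawn with a five-membered ring. The step drawn here, read from left to right, is a 1,3-dipolar cycloaddition of a nitrile ylide to an alkyne.

What could one foresee from these structures alone? The forecaster reasoned that the ylide carbon C5 was strongly nucleophilic and would meet the alkyne easily. It expected the fluoromethyl group to draw some electron density out of the triple bond and to help that interaction. Distortion was expected to cost little, and the barrier was expected to be low. The forecaster reasoned that the charge-separated dipole was very energetic. It expected a very large release of energy from making two new carbon-carbon sigma bonds, even larger with an alkyne than with an alkene.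

Before any figure is trusted, its terms must be stated: barriers are counted from the separated molecules; unless something else is named they are given in electronic energy, in the gas phase, at ωB97M-V/def2-TZVP//B3LYP-D3(BJ)/def2-SVP. How high is the saddle point, then? The calculation gives a barrier of 4.6 kcal/mol in electronic energy above the separated molecules at ωB97M-V/def2-TZVP//B3LYP-D3(BJ)/def2-SVP in the gas phase. The blind forecast of 7.0 kcal/mol for the barrier in electronic energy above the separated molecules at ωB97M-V/def2-TZVP//B3LYP-D3(BJ)/def2-SVP in the gas phase came out 2.4 kcal/mol too high.

Is the bare electronic energy all there is to a barrier? Zero-point energy comes in next, with a barrier of 5.7 kcal/mol in electronic energy with zero-point energy above the separated molecules at ωB97M-V/def2-TZVP//B3LYP-D3(BJ)/def2-SVP in the gas phase. Enthalpy stands beside it, with a barrier of 5.3 kcal/mol in enthalpy above the separated molecules at ωB97M-V/def2-TZVP//B3LYP-D3(BJ)/def2-SVP in the gas phase. What about free energy? The harmonic treatment brings a barrier of 17.3 kcal/mol in free energy (harmonic, 1 atm) above the separated molecules at ωB97M-V/def2-TZVP//B3LYP-D3(BJ)/def2-SVP in the gas phase. Going from electronic energy to free energy (harmonic, 1 atm) at B3LYP-D3(BJ)/def2-SVP in the gas phase raises the barrier, counted from the separated molecules, by 12.7 kcal/mol.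

The soft vibrations need a second look. The treatment of low modes after Grimme places each vibration's entropy between that of a harmonic oscillator and that of a free rotor, closer to the rotor the softer the vibration, while zero-point energy and enthalpy stay harmonic. Under that treatment the free energy comes to a barrier of 18.2 kcal/mol in free energy (low modes after Grimme, 1 atm) above the separated molecules at ωB97M-V/def2-TZVP//B3LYP-D3(BJ)/def2-SVP in the gas phase. Which standard state is meant also has to be known. The other standard state has a barrier of 16.3 kcal/mol in free energy (low modes after Grimme, 1 M) above the separated molecules at ωB97M-V/def2-TZVP//B3LYP-D3(BJ)/def2-SVP in the gas phase. The harmonic counterpart stands at a barrier of 15.4 kcal/mol in free energy (harmonic, 1 M) above the separated molecules at ωB97M-V/def2-TZVP//B3LYP-D3(BJ)/def2-SVP in the gas phase.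

Where does the step lead? The path ends with a -89.6 kcal/mol reaction energy in electronic energy between the minima at the two ends of the path at B3LYP-D3(BJ)/def2-SVP in the gas phase. It also carries a -93.2 kcal/mol reaction energy in electronic energy between the minima at the two ends of the path at ωB97M-V/def2-TZVP//B3LYP-D3(BJ)/def2-SVP in the gas phase. Last comes a -97.8 kcal/mol reaction energy in electronic energy between the separate, relaxed molecules of the two sides at ωB97M-V/def2-TZVP//B3LYP-D3(BJ)/def2-SVP in the gas phase. The blind forecast of -78.0 kcal/mol for the reaction energy in electronic energy between the separate, relaxed molecules of the two sides at ωB97M-V/def2-TZVP//B3LYP-D3(BJ)/def2-SVP in the gas phase came out 19.8 kcal/mol too high.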